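`C[C:5]([CH3:7])=[C:9](C)[CH-:10][N+:2]#[C:3]C#N>>C[C:5](=[CH2:7])/[C:9](C)=[CH:10]\[N:2]=[CH:3]\C#N`

`C[C:5]([CH3:7])=[C:9](C)[CH-:10][N+:2]#[C:3]c1ccncc1>>C[C:5](=[CH2:7])/[C:9](C)=[CH:10]\[N:2]=[CH:3]\c1ccncc1`

Each of the two reactions drawn here, read from left to right, is a [1,6] shift of hydrogen from a methyl group, cis to the dipole on the far carbon of the vinyl group, to the nitrile carbon of a C-vinyl nitrile ylide, giving a 2-azatriene.

The cyano member and the 4-pyridyl member share the same reacting skeleton, atom for atom. In each starting molecule, N2 carries the formal plus charge and a triple bond to C3, while C10 carries one hydrogen and the formal minus charge. C10 is bonded to C9, which bears a methyl group and a double bond to C5. C5 bears two methyl groups: one stays as it is, and the other, C7, gives up H7. In the same step, H7-C7 breaks and H7-C3 forms. C7-C5 rises to a double bond, C9-C10 rises to a double bond, and C5-C9 drops to a single bond. The carbon-nitrogen triple bond of the ylide appears as a double bond in the product, and both formal charges are gone. The one group that is changed stands on C3: the cyano member has a cyano group there, and the 4-pyridyl member has a pyridine ring, joined through the carbon opposite the ring nitrogen. This group sits directly on the atom that gains the new bond to H7. Each product is an open chain running from C7 through C5, C9, C10 and N2 to C3, with three double bonds and a methylene end at C7.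

No lower barrier is named where the two lie within 1.0 kcal/mol; the two barriers have the same kind of zero: the reactant at its lowest located minimum; all barriers here are electronic energies in the gas phase; the geometries come from B3LYP-D3(BJ)/def2-SVP for both levels.

At B3LYP-D3(BJ)/def2-SVP the barrier is 13.9 kcal/mol for the cyano member and 11.7 kcal/mol for the 4-pyridyl member; the 4-pyridyl member's is the lower by 2.2 kcal/mol.

At B3LYP-D3(BJ)/def2-TZVP, the cyano member has a barrier of 15.0 kcal/mol and the 4-pyridyl member one of 13.2 kcal/mol: the two lie 1.8 kcal/mol apart, and the 4-pyridyl member has the lower barrier.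

Between B3LYP-D3(BJ)/def2-SVP and B3LYP-D3(BJ)/def2-TZVP the two barriers move by +1.1 kcal/mol (the cyano member) and +1.5 kcal/mol (the 4-pyridyl member); the 4-pyridyl member's barrier less the cyano member's makes a gap of -2.2 kcal/mol before the change and of -1.8 kcal/mol after, a move of 0.4 kcal/mol.

Among 123 counted pairs that 113 reactions of the class form, the sizes of the moves have these medians: 1.3 kcal/mol for a barrier, 0.3 kcal/mol for a gap; for eight of ten gaps the move is 0.6 kcal/mol or less; 40 of the pairs have a gap that is called at B3LYP-D3(BJ)/def2-SVP: at B3LYP-D3(BJ)/def2-TZVP the order is kept in 31 of these, turned round in none and too close to call in 9; this pair is one of those counted.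

For a further pair of this class, what the gap is at B3LYP-D3(BJ)/def2-SVP serves as the estimate at B3LYP-D3(BJ)/def2-TZVP, and eight of ten stay within 0.6 kcal/mol of that; a barrier by itself moves by 1.3 kcal/mol in the median, at least twice as far as a gap (0.3 kcal/mol); how true either level is lies outside these numbers.

This pair's own move of the gap, 0.4 kcal/mol, lies within the 0.6 kcal/mol that covers eight cases of ten; the order of the two holds, with the 4-pyridyl member the lower at B3LYP-D3(BJ)/def2-SVP as at B3LYP-D3(BJ)/def2-TZVP.

How often such an estimate holds was counted on some computed cases of the class; for further cases it may hold less often.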